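The first thought on seeing `CC(C)(C)[N+:3](=[CH2:5])[O-:9].N#CC[CH:7]=[CH2:4]>>CC(C)(C)[N:3]1[CH2:5][CH2:4][C@H:7](CC#N)[O:9]1` is that the carbon and oxygen ends of one molecule both reach across the alkene of the other to close a five-membered ring. As drawn, from left to right, this step is a 1,3-dipolar cycloaddition of a nitrone to an alkene. Partner A is `[CH2:5]=[N+:3]([O-:9])C(C)(C)C`, which bears N3, C5 and O9, and partner B is `[CH2:4]=[CH:7]CC#N`, which bears C4 and C7. C5-C4 and O9-C7 form, while C5-N3 and C4-C7 each drop to a single bond. C7 carries the cyanomethyl group, C4 is the terminal methylene carbon, and a tert-butyl group stands on N3.

The forecaster judged the cyanomethyl group to be a weak pull from one carbon away. It reasoned that no strong bias would act on the alkene and that the new bonds should form fairly evenly. The forecaster reasoned that the carbon-carbon bond would join the less polarized pair of atoms and would stand somewhat shorter at the transition state. The carbon-oxygen bond should form more loosely. The forecaster reasoned from the nearly unactivated alkene and the alkyl group on the nitrone to a figure for the barrier. The forecaster pictured both new bonds as long but substantial, and it concluded that the transition state would be central.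

Now for the structure itself. The calculation locates the saddle point of this ring closure and gives it a C5-C4 distance of 2.09 Å at the transition state. The forecast of 2.20 Å for C5-C4 came out 0.11 Å too long, which counts as a hit. The other new bond shows an O9-C7 distance of 2.10 Å. The forecast of 2.30 Å for O9-C7 came out 0.20 Å too long. The closed ring has a C5-C4 distance of 1.53 Å at the product end of the path and an O9-C7 distance of 1.41 Å. Motion across the saddle point comes with a single imaginary frequency of 426i cm-1. C5-C4 makes up 64% of the stretching of the two forming bonds in the imaginary mode, and O9-C7 makes up 36% of the stretching of the two forming bonds in the imaginary mode.

How far have the bonds come at that point? By bond order is meant the Wiberg bond order in the IAO basis, by charge the IAO charge, at B3LYP-D3(BJ)/def2-SVP. The two new bonds carry a bond order of 0.46 for C5-C4 at the transition state and a bond order of 0.36 for O9-C7. Among the bonds already present in the partners, the calculation has a bond order of 1.35 for C5-N3, a bond order of 1.48 for C4-C7 and a bond order of 1.22 for N3-O9. C5-C4 stands at 46% of its change in bond order, and O9-C7 stands at 38% of its change in bond order. On average the two forming bonds stand at 42% of their change in bond order, and the structure has a synchronicity of 0.90 at the transition state. Along the path the bonds change in one stage. The blind forecast that the transition state would be central holds: the transition state is central.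

Little needs adding on where the electrons sit: the two partners carry a net charge of 0.01 e on partner A at the transition state and a net charge of -0.01 e on partner B at the transition state.

Then the energy, which is what a chemist planning this ring closure wants to see. For the figures below, what follows is electronic energy at ωB97X-D/def2-TZVP on geometries from B3LYP-D3(BJ)/def2-SVP in the gas phase, with each barrier counted from the complex of the two partners, wherever nothing else is named. This step's numbers are for its endo transition state, which lies above the exo one. The ring closure as a whole comes with a reaction energy of -23.7 kcal/mol at ωB97X-D/def2-TZVP//B3LYP-D3(BJ)/def2-SVP in the gas phase, in electronic energy, between the minima at the two ends of the path. Getting the molecules into shape has its price, and the calculation asks 16.5 kcal/mol of electronic energy to distort partner A into its transition-state shape at B3LYP-D3(BJ)/def2-SVP in the gas phase. The alkene partner needs 11.7 kcal/mol of electronic energy to distort partner B into its transition-state shape at B3LYP-D3(BJ)/def2-SVP in the gas phase. Against that bill stands an electronic interaction energy of -20.5 kcal/mol between the two distorted partners at the transition state at B3LYP-D3(BJ)/def2-SVP in the gas phase. One figure for the climb is a barrier of 7.6 kcal/mol at B3LYP-D3(BJ)/def2-SVP in the gas phase, in electronic energy, above the separated molecules. The main figure for this step is a barrier of 23.2 kcal/mol at ωB97X-D/def2-TZVP//B3LYP-D3(BJ)/def2-SVP in the gas phase, in electronic energy, above the complex of the two partners. The blind forecast of 14.0 kcal/mol for the barrier in electronic energy above the complex of the two partners at ωB97X-D/def2-TZVP//B3LYP-D3(BJ)/def2-SVP in the gas phase came out 9.2 kcal/mol too low.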